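The case is this step: `[Pd:3]([C@@H:5](C(=O)OC)[CH2:6]c1ccc(C(NCc2cn(-c3ccc(O)cc3)nn2)=O)o1)(<-[P:1](C)(C)C)[Cl:4]>>[PdH:3]<-1([Cl:4])(<-[CH:6](=[CH:5]1C(OC)=O)c1oc(C(=O)NCc2nnn(-c3ccc(O)cc3)c2)cc1)<-[P:1](C)(C)C`. At the far end of the drawn structure stands a phenol, its ring attached through carbon to a nitrogen of a triazole. A carbon of the triazole carries a methylene, which leads to an amide nitrogen, and the amide carbonyl sits on a furan. The other carbon beside the furan oxygen holds C6, which bears H6 and is bonded to C5; C5 carries a methyl ester and is bonded to the metal, Pd3. What happens here is the loss of a beta hydrogen from a palladium alkyl to the metal. In the drawing Pd3-H6 forms while C6-H6 breaks; C6 joins Pd3 as part of the bound alkene. Behind energies and geometries stands a neural network potential named OrbMol v2. In the starting complex Pd3 carries trimethylphosphine and chloride. The drawing leaves it out, but at the start H6 and C6 are already held by Pd3, an agostic contact. On Pd3, C5 lies opposite P1 at the start and the former H6 opposite Cl4 at the end; rearranged forms were not examined.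

The forecaster was given the drawing, the type of step and a note on the start, with no number, and it reasoned that an agostic start, with Pd3, C5, C6 and H6 already nearly coplanar, left little to reorganise and promised a small barrier. It placed H6 opposite the chloride, a site where Pd3 could hold the incoming hydride strongly, far better than one opposite the phosphine or the alkyl carbon. Trimethylphosphine, it judged, kept the metal electron-rich and, from its place opposite C5, weakened the Pd3-C5 bond enough to help that carbon slip toward side-on contact. The ester on C5 seemed a mixed influence, since it made the carbon less donating and resisted slippage slightly, yet it gave an electron-poor alkene that accepted back-donation well. The furan on C6 was taken to stabilise positive character at that carbon as hydrogen left as hydride, so that C6-H6 would break readily, while the amide, triazole and phenol were set aside as distant. It settled on a low barrier above the agostic minimum and a late saddle point, with Pd3-H6 almost a finished hydride and C6-H6 well stretched.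

The calculation located the saddle point between the two minima, and the moving hydrogen comes first. C6-H6 passes from 1.21 Å in the first minimum to 1.65 Å in the transition state. On C6-H6 in the transition state the forecaster offered 1.52 Å, which is 0.13 Å too short. At the transition state Pd3-H6 is 1.56 Å, in the second minimum 1.53 Å. On Pd3-H6 at the transition state the forecaster said 1.61 Å, which is 0.05 Å too long. The framework around the metal follows. In the first minimum Pd3-C6 is 2.28 Å, at the saddle point 2.23 Å. Pd3-C5 is 2.15 Å in the transition structure, against 2.05 Å in the first minimum and 2.24 Å in the second minimum. C5-C6 stands at 1.41 Å at the saddle point, against 1.49 Å in the first minimum and 1.37 Å in the second minimum. Pd3-P1 measures 2.29 Å at the saddle, against 2.34 Å in the first minimum and 2.25 Å in the second minimum. At the saddle point Pd3-Cl4 stands at 2.37 Å; it is 2.32 Å in the first minimum and 2.42 Å in the second minimum.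

The energies rest on one further treatment. OrbMol v2 imitates ωB97M-V/def2-TZVPD; a small network trained at that level on like steps corrected the electronic energies. Zero-point energy is missing from the electronic energies, and a hydrogen moves in this step. Energies are gas-phase electronic energy, counted from the starting minimum, save where noted. The calculation shows an activation barrier of 2.9 kcal/mol in electronic energy. The path was followed from a single initial conformer. The forecast of 4.8 kcal/mol for the barrier in electronic energy turned out 1.9 kcal/mol too high. The thermal treatment gives 1.9 kcal/mol as the free energy of activation at 298 K and one atmosphere (low modes treated after Grimme). The correction enters the electronic energy only, and the thermal terms are the potential's own. The end lies at -0.4 kcal/mol in electronic energy against the start, which counts as level; in free energy at 298 K, end minus start is -0.6 kcal/mol. The bound alkene ends with its two groups on one side of the double bond. One barrier of the step, forward or back, lies near the method's error.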